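I begin with what the forecaster could see: the structures, the bonds that change and the question asked. It could see no computed number. I write the step down as drawn: `C(c1o[c:8]([O-:3])cc(=O)c1)C(=O)c1ccccc1.c1cc([CH2:5][Br:4])ccc1F>>C(c1ccccc1)(=O)Cc1cc(=O)c[c:8](o1)[O:3][CH2:5]c1ccc(cc1)F.[Br-:4]`. The change drawn is an SN2 attack on an alkyl halide by an aryloxide.

I read the structures. The substrate holds a six-membered ring with one ring oxygen. O3 bears the negative charge and sits on C8. C5 is a methylene carbon that carries Br4 and a fluorinated benzene ring. O3-C5 forms. C5-Br4 breaks. In the product O3 is bonded to C5, and bromide stands alone.

Now the forecaster's reasoning. The forecaster reasoned that O3 would be a weak nucleophile. It reasoned that the negative charge would be spread from O3 through C8 and the ring onto the ring carbonyl oxygen. The forecaster inferred that O3 would be far less basic than an alkoxide or a simple phenoxide. That should raise the barrier. The forecaster expected the benzylic carbon to be a favourable centre. It thought that the aromatic ring on C5 would stabilise the arrangement through overlap with the forming and breaking bonds. Bromide should be a good leaving group, and the para fluorine should have only a small effect. The forecaster judged these factors against each other and guessed one figure for the barrier. The forecaster expected the transition state to be somewhat loose, with appreciable cationic character at C5. The forecaster expected C5-Br4 to be stretched and O3-C5 to be long, and it guessed a length for each.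

The calculation comes next. Both geometries and energies rest on OrbMol v2 (a neural network potential). Counting starts at the complex of the two partners, with gas-phase electronic energy, save where noted.

I take the height of the step. The step has a barrier that comes to 17.5 kcal/mol. The blind forecast of 14.0 kcal/mol for the barrier was 3.5 kcal/mol too low. The path began from a single starting conformer.

I turn to the atoms around C5. The computation yields O3-C5-Br4 at 166° at the saddle point. I need one convention before I judge the bonds. GFN2-xTB provided both the charges and the Wiberg bond orders.

Charge between the partners is my next question. The substrate has given up charge at the transition state, and the fluorobenzyl bromide has taken up charge at the saddle point.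

Now the bonds themselves. The computed structure carries a bond order of 0.35 for O3-C5 in the transition structure beside a bond order of 0.42 for C5-Br4. I add C8-O3, with a bond order of 1.35 for C8-O3.

Lengths remain. I take the breaking bond here. The optimised structures give C5-Br4 of length 1.98 Å at the path's start, then C5-Br4 measuring 2.56 Å at the saddle. The guess of 2.38 Å for C5-Br4 turned out 0.18 Å too short.

Now the forming bond. I write down O3-C5 measuring 1.46 Å at the path's product end, then O3-C5 measuring 1.95 Å in the transition state. The guess of 2.03 Å for O3-C5 was 0.08 Å too long. The potential mimics ωB97M-V/def2-TZVPD.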